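`Fc1ccccc1[C:7]#[N+:8][O-:6].C1CC1[C:5]#[CH:9]>>Fc1ccccc1-[c:7]1[n:8][o:6][cH:9][c:5]1C1CC1`

`Fc1ccccc1[C:7]#[N+:8][O-:6].FC(F)(F)[C:5]#[CH:9]>>Fc1ccccc1-[c:7]1[n:8][o:6][cH:9][c:5]1C(F)(F)F`

Each of the two reactions drawn here, read from left to right, is a 1,3-dipolar cycloaddition of a nitrile oxide to an alkyne.

What stays the same in both reactions is the nitrile oxide `[O-:6][N+:8]#[C:7]c1ccccc1F`. Its carbon C7 carries a benzene ring with a fluorine atom ortho to the point of attachment, and its chain runs from C7 through N8 to O6, with a formal positive charge on N8 and a formal negative charge on O6. The partner in each reaction is a terminal alkyne, in which C5 and C9 are joined by a triple bond and C9 bears a hydrogen. Two bonds form in both members: C7-C5 and O6-C9. No bond is drawn as breaking. The triple bond C5-C9 appears in the product as a double bond, and C7-N8, drawn triple in the nitrile oxide, appears there as a double bond too. The one group that is changed stands on C5. The cyclopropyl member has a three-membered carbon ring joined to C5 through one ring carbon, and the trifluoromethyl member has there a carbon bearing three fluorine atoms. C5 gains a bond, the one to C7, and the group is attached directly to it. Each product is an isoxazole, a ring of five atoms in the sequence C7, N8, O6, C9, C5, with the fluorinated benzene ring on C7, the hydrogen on C9 and the changed group on C5.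

The numbers compared are barriers at B3LYP-D3(BJ)/def2-SVP in the gas phase; no lower barrier is named where the two lie within 1.0 kcal/mol; no structure is optimised anew for the other kind of energy: geometries and harmonic frequencies are those of B3LYP-D3(BJ)/def2-SVP; either member's barrier starts from the separated molecules; a free energy here means 298.15 K and an ideal gas at 1 atm for every molecule; from two separated molecules a barrier in free energy also counts the free motion that is lost when the two move as one at the saddle point, which the electronic energy leaves out. In electronic energy the barrier is 11.3 kcal/mol for the cyclopropyl member and 6.7 kcal/mol for the trifluoromethyl member: the trifluoromethyl member has the lower barrier, by 4.6 kcal/mol. The cyclopropyl member's barrier stands at 24.5 kcal/mol and the trifluoromethyl member's at 19.1 kcal/mol in free energy; between the two lies a gap of 5.4 kcal/mol, the trifluoromethyl member being the lower. Going from electronic energy to free energy, the barrier of the cyclopropyl member moves by +13.2 kcal/mol, that of the trifluoromethyl member by +12.4 kcal/mol; the gap, the trifluoromethyl member's barrier less the cyclopropyl member's, goes from -4.6 kcal/mol to -5.4 kcal/mol: a move of 0.8 kcal/mol. For the 244 pairs counted in this class, which 171 reactions make up, a gap moves by 0.6 kcal/mol in the median where a barrier moves by 12.2 kcal/mol (sizes alone), and by 1.3 kcal/mol or less in eight pairs of ten; of the 130 pairs whose gap is called in electronic energy, the order in free energy is the same in 106, the reverse in 1 and too close to call in 23; the class's count takes in this pair too. As for a further pair of this class, what the gap is in electronic energy serves as the estimate in free energy, and eight of ten stay within 1.3 kcal/mol of that; the barriers themselves move at least twice as far: 12.2 kcal/mol in the median against 0.6 kcal/mol; these numbers are on the change of the kind of energy alone, not on how true the harmonic treatment is. For this pair the gap's move is 0.8 kcal/mol: within the 1.3 kcal/mol that covers eight cases of ten; and the order stands: the lower barrier is the trifluoromethyl member's in electronic energy and in free energy.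

How often such an estimate holds was counted on some computed cases of the class; for further cases it may hold less often.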